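The forecaster thought at once of a very reactive dipole meeting a weakly activated triple bond on seeing `c1ccc([C:1]#[N+:4][CH2-:3])cc1.FC(F)C[C:8]#[CH:2]>>FC(F)C[C:8]1=[CH:2][C:1](c2ccccc2)=[N:4][CH2:3]1`. In the drawing, C1 bears the phenyl group and has a triple bond to N4. N4 carries the formal positive charge and is bonded to C3, a methylene end that carries the formal negative charge. C2 is the terminal carbon of the alkyne and bears hydrogen. C8 is the internal carbon and bears the side chain that ends in the difluoromethyl group. Two bonds form, C1-C2 and C3-C8. The product contains a ring of five members, and that ring holds one double bond between carbon and nitrogen and another between two carbons. The step drawn here, read from left to right, is a 1,3-dipolar cycloaddition of a nitrile ylide to an alkyne. Partner A is `[CH2-:3][N+:4]#[C:1]c1ccccc1`, which bears C1, C3 and N4, and partner B is `[CH:2]#[C:8]CC(F)F`, which bears C2 and C8.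

The forecaster reasoned that the dipole was strongly nucleophilic. The difluoromethyl group was thought to lower the alkyne orbitals a little through the sigma framework. The phenyl group on C1 should stabilise the dipole somewhat and should raise the barrier slightly. The forecaster concluded that the barrier should still be low and that the step should release much energy, with two pi bonds traded for two sigma bonds. The forecaster expected C1-C2 to be the shorter forming bond at the saddle point, with the unsubstituted C2 and a carbene-like C1 meeting easily. It expected C3-C8 to stay longer, with the fluorinated side chain on C8 in the way. The forecaster judged the saddle point to be early, given the strong release of energy and the long forming bonds.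

With the forecast laid out, the path itself comes next. The path runs in one stage. How high is the climb along it? Unless something else is named, an energy here is an electronic energy with zero-point energy at ωB97M-V/def2-TZVP on geometries from B3LYP-D3(BJ)/def2-SVP in the gas phase, and a barrier is counted from the separated molecules. With the saddle point and the minima on both sides kept as optimised at B3LYP-D3(BJ)/def2-SVP, the barrier in electronic energy with zero-point energy above the separated molecules in the gas phase comes to 5.8 kcal/mol at B3LYP-D3(BJ)/def2-SVP, 7.3 kcal/mol at B3LYP-D3(BJ)/def2-TZVP, 5.0 kcal/mol at PBE0-D3(BJ)/def2-SVP, 8.8 kcal/mol at ωB97X-D/6-311+G(d,p) and 8.6 kcal/mol at ωB97M-V/def2-TZVP. The blind forecast of 9.0 kcal/mol for the barrier in electronic energy with zero-point energy above the separated molecules at ωB97M-V/def2-TZVP//B3LYP-D3(BJ)/def2-SVP in the gas phase lies 0.4 kcal/mol over the calculated value and counts as a hit. For the whole step the calculation reports a reaction energy of -91.6 kcal/mol in electronic energy with zero-point energy between the separate, relaxed molecules of the two sides at ωB97M-V/def2-TZVP//B3LYP-D3(BJ)/def2-SVP in the gas phase.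

What does the climb consist of? Reaching the saddle point asks both molecules to change shape, and it also brings them into contact. The electronic distortion energy of partner B at B3LYP-D3(BJ)/def2-SVP in the gas phase, 6.5 kcal/mol, is smaller than that of partner A, 9.2 kcal/mol. Against this cost of deformation stands an electronic interaction energy of -10.4 kcal/mol between the two distorted partners at the transition state at B3LYP-D3(BJ)/def2-SVP in the gas phase.

Two pairings of frontier orbitals can be compared for the partners. The gap from the HOMO of partner A to the LUMO of partner B at B3LYP-D3(BJ)/def2-SVP, 6.1 eV, and the gap from the HOMO of partner B to the LUMO of partner A at B3LYP-D3(BJ)/def2-SVP, 6.2 eV, are about the same. The charges are IAO charges and the bond orders are of Wiberg's kind, in the IAO basis, at B3LYP-D3(BJ)/def2-SVP. The charges then tell which way electrons have moved by the saddle point: partner A has given up 0.12 e of charge at the transition state, and partner B has taken up 0.12 e of charge at the transition state.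

Next come the lengths of the two forming bonds. The optimised structure has C1-C2 at 2.44 Å at the transition state. The forecast of 2.25 Å for C1-C2 is 0.19 Å shorter than the calculated value. For the second forming bond, the same structure has C3-C8 at 2.54 Å. The forecast of 2.55 Å for C3-C8 is 0.01 Å longer than the calculated value and counts as a hit. The closed ring at the end of the path has C1-C2 at 1.48 Å at the product end of the path and C3-C8 at 1.51 Å.

How far have the bonds come at the top of the climb? The new bonds appear in the computed structure with a bond order of 0.21 for C1-C2 at the transition state and a bond order of 0.19 for C3-C8. The bonds already present in the partners stand with a bond order of 2.65 for C2-C8 and a bond order of 1.48 for C3-N4. C1-C2 stands at 18% of its change in bond order, and C3-C8 stands at 19% of its change in bond order. On average the two forming bonds stand at 18% of their change in bond order. At the transition state, C3-C8 and C1-C2 are about equally far along. The blind forecast that the transition state would be early holds: the saddle point is early.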